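`CN[CH:4](C[CH:6]=[O:8])[OH:1]`

You ask: when the group on C4 is swapped in this internal transfer of two hydrogens, how does the barrier respond, and what responds along with it?

Let us start with the drawing, before any energy enters. Here is the methylamino member with its reacting atoms labelled: `CN[CH:4](C[CH:6]=[O:8])[OH:1]>>CN[C:4](C[CH2:6][OH:8])=[O:1]`. C4 carries the methylamino group, the hydroxyl oxygen O1 with its hydrogen H1, and the hydrogen H4. One methylene carbon joins C4 to C6, the aldehyde carbon, and C6 is double-bonded to O8. C6 therefore lies two bonds from C4, and the varied group stands directly on C4.

The other members keep all of that and differ in what stands on C4. The amino member `N[CH:4]([OH:1])C[CH:6]=[O:8]` has a nitrogen attached directly to C4, as does the methylamino member `CN[CH:4]([OH:1])C[CH:6]=[O:8]`, and these two differ by the methyl group on that nitrogen. The aminomethyl member `NC[CH:4]([OH:1])C[CH:6]=[O:8]` also holds a nitrogen, but a saturated carbon stands between it and C4. The carboxy member `[O:8]=[CH:6]C[CH:4]([OH:1])C(=O)O` has a carbon bearing two oxygens on C4. The drawing gives two pairs: the atom bonded to C4 is nitrogen in the amino and methylamino members, and carbon in the aminomethyl and carboxy members.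

What happens across the arrow is the same in all four. C6-H4 forms and O8-H1 forms, while C4-H4 breaks and O1-H1 breaks. C4-O1 rises to a double bond and C6-O8 drops to a single bond. H4 passes from C4 to C6, and H1 passes from O1 to O8. At the transition state the reacting atoms form a ring of six atoms: C4, H4, C6, O8, H1 and O1. With the group on C4 kept in place, the drawn products are `CNC(=O)CCO`, `NC(=O)CCO`, `NCC(=O)CCO` and `O=C(O)C(=O)CCO`.

What could one say from this alone? The forecaster reasoned that C4 would develop positive, carbonyl-like character at the transition state. It reasoned that groups donating electron density into C4 should lower the barrier, and that groups withdrawing from it should raise it. The forecaster expected that the nitrogen lone pair in the amino and methylamino members would conjugate with the forming carbonyl and would lead to a favourable amide. These two should have the lowest barriers. The forecaster thought that the alkyl group on the methylamino nitrogen would make it a somewhat stronger donor, and that the methylamino member should sit just below the amino member. The aminomethyl group should act essentially as an alkyl substituent with little conjugative help, which would leave that barrier intermediate. The forecaster argued that the carbonyl of the carboxy member would withdraw electron density from C4, and that this member should have the highest barrier.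

Now the energies, with one convention to settle beforehand: energies are given in electronic energy at ωB97M-V/def2-TZVP//B3LYP-D3(BJ)/def2-SVP in the gas phase, unless something else is named, and a barrier is counted from the minimum at the reactant end of the path. The blind forecast that the barriers would rise in the order the methylamino member, the amino member, the aminomethyl member and the carboxy member holds: in rising order of the barrier in electronic energy above the minimum at the reactant end of the path at ωB97M-V/def2-TZVP//B3LYP-D3(BJ)/def2-SVP in the gas phase: the methylamino member, 46.6 kcal/mol; the amino member, 48.0 kcal/mol; the aminomethyl member, 56.2 kcal/mol; the carboxy member, 60.5 kcal/mol. From the calculation comes a range of 13.9 kcal/mol between the lowest and the highest value of the barrier in electronic energy above the minimum at the reactant end of the path at ωB97M-V/def2-TZVP//B3LYP-D3(BJ)/def2-SVP in the gas phase in the series.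

Which other quantity moves from member to member? Start with the energy between the two ends of each path. Across the members, in rising order of the reaction energy in electronic energy between the minima at the two ends of the path at ωB97M-V/def2-TZVP//B3LYP-D3(BJ)/def2-SVP in the gas phase: the methylamino member, -22.9 kcal/mol; the amino member, -21.7 kcal/mol; the aminomethyl member, -1.6 kcal/mol; the carboxy member, 2.1 kcal/mol. Does the reaction energy go along with the barrier here?

Among the four members, the reaction energy between the minima at the two ends of the path rises with the barrier in electronic energy above the minimum at the reactant end of the path at ωB97M-V/def2-TZVP//B3LYP-D3(BJ)/def2-SVP in the gas phase.

For the transition state itself we need one more convention: by bond order is meant the Wiberg bond order in the IAO basis, by charge the IAO charge, at B3LYP-D3(BJ)/def2-SVP. The atom to look at is H4, on its way from C4 to C6. For this atom, in rising order of the charge on H4 at the transition state: the methylamino member, -0.09 e, and the amino member, -0.08 e, about the same; the aminomethyl member, 0.03 e, and the carboxy member, 0.04 e, about the same. Does the charge on H4 at the transition state go along with the barrier?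

Among the four members, in every pair that differs in both, the lower barrier in electronic energy above the minimum at the reactant end of the path at ωB97M-V/def2-TZVP//B3LYP-D3(BJ)/def2-SVP in the gas phase goes with the more negative charge on H4 at the transition state; in two further pairs the barrier differs though that charge does not.

C4 comes next, the atom that carries the varied group: in rising order of the charge on C4 at the transition state: the carboxy member, 0.25 e; the aminomethyl member, 0.29 e; the methylamino member, 0.38 e, and the amino member, 0.39 e, about the same. Does the charge on C4 at the transition state go along with the barrier?

Among the four members, in every pair that differs in both, the lower barrier in electronic energy above the minimum at the reactant end of the path at ωB97M-V/def2-TZVP//B3LYP-D3(BJ)/def2-SVP in the gas phase goes with the more positive charge on C4 at the transition state; in one further pair the barrier differs though that charge does not.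

Now look at the two oxygens that trade H1. On the one that gives it up, in rising order of the charge on O1 at the transition state: the amino member, -0.47 e, and the aminomethyl member, -0.47 e, and the methylamino member, -0.47 e, about the same; the carboxy member, -0.43 e. On the one that takes it, in rising order of the charge on O8 at the transition state: the amino member, -0.51 e, and the aminomethyl member, -0.51 e, and the methylamino member, -0.51 e, about the same; the carboxy member, -0.48 e.

Leave the charges there and turn to the bonds as a group: in rising order of the mean share of their change in bond order that the forming and breaking bonds have made at the transition state: the amino member, 36%, and the methylamino member, 36%, about the same; the aminomethyl member, 47%, and the carboxy member, 48%, about the same. How evenly they change is a separate question, and here in rising order of the synchronicity at the transition state: the amino member, 0.69, and the methylamino member, 0.69, about the same; the aminomethyl member, 0.85, and the carboxy member, 0.90, about the same. Placed along the path, the transition state of the methylamino member is early, and the transition state of the amino member is early. For the other pair, the transition state of the aminomethyl member is central, and the transition state of the carboxy member is central.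

Two members can serve as close-ups of the hydrogens in transit. At the transition state of the methylamino member, C4-H4 is further along than O1-H1, and the optimised structure has O1-H1 measuring 1.03 Å at the transition state of the methylamino member. At the transition state of the carboxy member, C4-H4 is further along than O1-H1, and the optimised structure there shows O1-H1 measuring 1.15 Å at the transition state of the carboxy member.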